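Put this step on the board and read it with me: `O=[C:8]1[C@H:6]2[CH:5]=[CH:1][C@@:7](C(F)(F)F)([O:10]1)[C:11](CO)=[CH:2]2>>O=[C:8]=[O:10].OC[c:11]1[c:7](C(F)(F)F)[cH:1][cH:5][cH:6][cH:2]1`. At first sight the forecaster thought that the bridge would leave as carbon dioxide and that the six-membered carbocycle would become a benzene ring.

The step drawn here, read from left to right, is a retro-Diels-Alder loss of carbon dioxide from the bicyclic adduct of a 2-pyrone and an alkyne.

Now walk through the drawing yourself. Start at C6 and go round the carbocycle: C6, C5, C1, C7, C11, C2 and back to C6, a ring of six atoms. On the left, C5-C1 and C2-C11 are drawn double. C7 carries the trifluoromethyl group, and its neighbour C11 carries the hydroxymethyl group. C6 and C7 are the two bridgeheads. The lactone bridge runs from C6 through the carbonyl carbon C8 and the ring oxygen O10 back to C7. Which bonds have to go? Two break, C6-C8 and C7-O10, and the atoms C8 and O10 then leave with the carbonyl oxygen as carbon dioxide. On the right, the six ring atoms stand in a benzene ring that still bears both groups.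

How hard should this be? The forecaster reasoned that a new benzene ring and a very stable small molecule would give a large driving force. It reasoned that such a force would bring the barrier down and pull the transition state toward the reactant side.

And what about the two breaking bonds? From the structures one would expect them to loosen in one motion. The forecaster reasoned that the carbon-oxygen bond would normally lead because it would be the weaker and more polar of the two. The forecaster argued that the trifluoromethyl group on C7 would oppose positive charge at that carbon as the oxygen departed. It thought that this would slow the loosening of C7-O10 and bring the two cleavages closer to even. The forecaster expected C6-C8 to end up somewhat longer than C7-O10 at the transition state. The forecaster concluded that the transition state would be central.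

Now open the calculation. For everything that comes next, what follows is free energy (harmonic, 1 M) at PBE0-D3(BJ)/def2-SVP on geometries from B3LYP-D3(BJ)/def2-SVP in the gas phase wherever nothing else is named, with each barrier counted from the minimum at the reactant end of the path. Take the whole step first: it carries a -52.2 kcal/mol reaction energy in free energy (harmonic, 1 M) between the minima at the two ends of the path at PBE0-D3(BJ)/def2-SVP//B3LYP-D3(BJ)/def2-SVP in the gas phase.

How high is the pass on the way there? Crossing it costs a 17.5 kcal/mol barrier in free energy (harmonic, 1 M) above the minimum at the reactant end of the path at PBE0-D3(BJ)/def2-SVP//B3LYP-D3(BJ)/def2-SVP in the gas phase. The blind forecast of 27.0 kcal/mol for the barrier in free energy (harmonic, 1 M) above the minimum at the reactant end of the path at PBE0-D3(BJ)/def2-SVP//B3LYP-D3(BJ)/def2-SVP in the gas phase came out 9.5 kcal/mol too high.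

What does the route look like? The path runs in one stage, and its saddle point has a single imaginary frequency of 585i cm-1. How is the motion in that mode shared out? Of the stretching of the two breaking bonds in the imaginary mode, C6-C8 makes up 52%.

Now follow each breaking bond along the path. You begin with C6-C8 at 1.55 Å at the reactant end of the path and arrive at C6-C8 at 1.75 Å at the transition state. The forecast of 2.15 Å for C6-C8 came out 0.40 Å too long.

Do the same for the other bond. Here you find C7-O10 at 1.46 Å at the reactant end of the path and then C7-O10 at 1.91 Å at the transition state. The forecast of 2.05 Å for C7-O10 came out 0.14 Å too long, which counts as a hit. The forecast that C6-C8 would be longer than C7-O10 at the transition state does not hold: C6-C8 is the shorter of the two.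

Turn now from distances to bonding, where bond orders are Wiberg bond orders in the IAO basis and charges are IAO charges, at B3LYP-D3(BJ)/def2-SVP. The bond order of C7-O10 at the transition state, 0.45, is smaller than that of C6-C8, 0.64. Around the ring, the transition state shows a bond order of 1.11 for C6-C5 at the transition state, a bond order of 1.10 for C6-C2 and a bond order of 1.16 for C1-C7. The two bonds drawn double on the left stand at a bond order of 1.70 for C5-C1 and a bond order of 1.67 for C2-C11. In the departing fragment you read a bond order of 1.39 for O10-C8.

How far along does that put the two breaking bonds? C6-C8 stands at 29% of its change in bond order, and C7-O10 stands at 50% of its change in bond order. At the transition state, C7-O10 is further along than C6-C8. The two breaking bonds have made 40% of their change in bond order on average at the transition state, with a synchronicity of 0.74 at the transition state.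

And the look of the transition state? The blind forecast that the transition state would be central does not hold: this is an early transition state.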